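What sits on the reacting atoms in `COC(=O)[C:1](C)=[N+:2]=[N-:5].COC(OC)[C:3]#[CH:9]>>COC(=O)[C@@:1]1(C)[N:2]=[N:5][C:3](C(OC)OC)=[CH:9]1`? C1 carries a methyl group and the ester group, and it is bonded to N2, with N5 at the end of the diazo group. C3 carries the dimethoxymethyl group, and C9 carries one hydrogen. The product holds a ring of five atoms: C1, N2, N5, C3 and C9. Two bonds form, C1-C9 and N5-C3. C1-N2 drops to a single bond, and C9-C3, a triple bond in the alkyne, is a double bond in the ring. The step drawn here, read from left to right, is a 1,3-dipolar cycloaddition of a diazo compound to an alkyne.

What has to be known before any barrier means something? Where the geometries come from. The saddle point and the minima on both sides were optimised at B3LYP-D3(BJ)/def2-SVP, and every other level named here is a single point on those geometries. At the saddle point the reacting atoms form a ring of five atoms, and the arrangement at the carbonyl group on C1 is s-trans. Two questions stay open: how high is the barrier, and how far does the number differ from level to level?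

One convention comes ahead of any energy. Unless something else is named, barriers are counted from the separated molecules and given in electronic energy, in the gas phase, at B3LYP-D3(BJ)/def2-SVP.

How high, then, is the step? The calculation gives a 12.1 kcal/mol barrier in electronic energy above the separated molecules at B3LYP-D3(BJ)/def2-SVP in the gas phase, beside a reaction energy of -48.3 kcal/mol in electronic energy between the separate, relaxed molecules of the two sides at B3LYP-D3(BJ)/def2-SVP in the gas phase.

What comes with another basis set, at B3LYP-D3(BJ)/6-31G(d)? Here the step carries an 11.0 kcal/mol barrier in electronic energy above the separated molecules at B3LYP-D3(BJ)/6-31G(d)//B3LYP-D3(BJ)/def2-SVP in the gas phase, and its two sides stand at a reaction energy of -50.5 kcal/mol in electronic energy between the separate, relaxed molecules of the two sides at B3LYP-D3(BJ)/6-31G(d)//B3LYP-D3(BJ)/def2-SVP in the gas phase. From B3LYP-D3(BJ)/def2-SVP to B3LYP-D3(BJ)/6-31G(d)//B3LYP-D3(BJ)/def2-SVP the barrier, counted from the separated molecules, falls by 1.1 kcal/mol; both barriers are in electronic energy in the gas phase.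

And with the dispersion term left out on that basis set, at B3LYP/6-31G(d)? Next comes an 18.4 kcal/mol barrier in electronic energy above the separated molecules at B3LYP/6-31G(d)//B3LYP-D3(BJ)/def2-SVP in the gas phase, beside a reaction energy of -43.5 kcal/mol in electronic energy between the separate, relaxed molecules of the two sides at B3LYP/6-31G(d)//B3LYP-D3(BJ)/def2-SVP in the gas phase. From B3LYP-D3(BJ)/def2-SVP to B3LYP/6-31G(d)//B3LYP-D3(BJ)/def2-SVP the barrier, counted from the separated molecules, rises by 6.3 kcal/mol; both barriers are in electronic energy in the gas phase.

Then a change of functional on the basis set of the geometries: what does PBE0-D3(BJ)/def2-SVP give? The step now carries an 11.4 kcal/mol barrier in electronic energy above the separated molecules at PBE0-D3(BJ)/def2-SVP//B3LYP-D3(BJ)/def2-SVP in the gas phase, with a reaction energy of -56.5 kcal/mol in electronic energy between the separate, relaxed molecules of the two sides at PBE0-D3(BJ)/def2-SVP//B3LYP-D3(BJ)/def2-SVP in the gas phase. From B3LYP-D3(BJ)/def2-SVP to PBE0-D3(BJ)/def2-SVP//B3LYP-D3(BJ)/def2-SVP the barrier, counted from the separated molecules, moves by 0.7 kcal/mol: the two values count as about the same; both barriers are in electronic energy in the gas phase.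

Two levels remain, each with a new functional and a new basis set. What of M06-2X/def2-TZVP? The step is assigned a 17.8 kcal/mol barrier in electronic energy above the separated molecules at M06-2X/def2-TZVP//B3LYP-D3(BJ)/def2-SVP in the gas phase, beside a reaction energy of -44.8 kcal/mol in electronic energy between the separate, relaxed molecules of the two sides at M06-2X/def2-TZVP//B3LYP-D3(BJ)/def2-SVP in the gas phase. From B3LYP-D3(BJ)/def2-SVP to M06-2X/def2-TZVP//B3LYP-D3(BJ)/def2-SVP the barrier, counted from the separated molecules, rises by 5.7 kcal/mol; both barriers are in electronic energy in the gas phase.

And what of ωB97M-V/def2-TZVP? The calculation there has a 15.5 kcal/mol barrier in electronic energy above the separated molecules at ωB97M-V/def2-TZVP//B3LYP-D3(BJ)/def2-SVP in the gas phase, with a reaction energy of -50.7 kcal/mol in electronic energy between the separate, relaxed molecules of the two sides at ωB97M-V/def2-TZVP//B3LYP-D3(BJ)/def2-SVP in the gas phase. From B3LYP-D3(BJ)/def2-SVP to ωB97M-V/def2-TZVP//B3LYP-D3(BJ)/def2-SVP the barrier, counted from the separated molecules, rises by 3.4 kcal/mol; both barriers are in electronic energy in the gas phase.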